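Given `C[C:2]1=[CH:4]C[CH:8]=[CH:6]1.FC(F)C[CH:3]=[O:9]>>C[C:2]1=[CH:6][C@H:8]2C[C@@H:4]1[C@@H:3](CC(F)F)[O:9]2`, the forecaster reasoned that the carbonyl group would make a poor partner for a neutral diene.

As drawn, from left to right, this step is a hetero-Diels-Alder reaction of a diene with a heterodienophile. Partner A is `C[C:2]1=[CH:4]C[CH:8]=[CH:6]1`, which bears C2, C4, C6 and C8, and partner B is `[O:9]=[CH:3]CC(F)F`, which bears C3 and O9. The drawing of partner A shows a ring of five atoms, with a methyl group on C2 and a methylene carbon linking C4 and C8. That methylene carbon remains as a bridge in the product. In partner B, the carbonyl carbon C3 bears a difluoroethyl chain. Two bonds form, C4-C3 and C8-O9, so that the oxygen ends up between C3 and C8. In the same step C4-C2 and C6-C8 drop to a single bond, C2-C6 rises to a double bond, and C3-O9 drops to a single bond.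

The forecaster argued that the antibonding orbital of the carbonyl would sit above that of an activated alkene. It reasoned that the climb should therefore exceed that of an ordinary alkene meeting such a ring with no Lewis acid at hand. The forecaster judged that the difluoroethyl chain should lower the acceptor level a little and that the methyl group on C2 should raise the donor level somewhat. It concluded that these two effects would trim the barrier and leave its character unchanged. The forecaster assumed that the polarised carbonyl would make the transition state asynchronous. It expected C4 to attack the electrophilic carbon C3 and form a tight contact, while the oxygen should approach C8 more loosely. The forecaster pictured one bond well on its way and the other just beginning, and it concluded that the transition state would be central overall.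

The calculation can now be taken item by item, starting with the separate molecules. Before the two molecules touch, the gap from the HOMO of partner A to the LUMO of partner B at B3LYP-D3(BJ)/def2-SVP, 4.6 eV, is smaller than the gap from the HOMO of partner B to the LUMO of partner A at B3LYP-D3(BJ)/def2-SVP, 7.2 eV.

For the energies that enter next, unless something else is named, an energy here is an electronic energy at ωB97M-V/def2-TZVP on geometries from B3LYP-D3(BJ)/def2-SVP in the gas phase and a barrier is counted from the separated molecules. The climb to the saddle point comes out as a barrier of 16.5 kcal/mol at ωB97M-V/def2-TZVP//B3LYP-D3(BJ)/def2-SVP in the gas phase, in electronic energy, above the separated molecules. The blind forecast of 27.0 kcal/mol for the barrier in electronic energy above the separated molecules at ωB97M-V/def2-TZVP//B3LYP-D3(BJ)/def2-SVP in the gas phase was 10.5 kcal/mol too high. The step as a whole comes with a reaction energy of -14.8 kcal/mol at ωB97M-V/def2-TZVP//B3LYP-D3(BJ)/def2-SVP in the gas phase, in electronic energy, between the separate, relaxed molecules of the two sides.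

The geometry of the saddle point is the next matter. The calculation finds a single imaginary frequency of 487i cm-1 there, and the path runs in one stage. This transition state is endo, and its reacting atoms form a ring of six atoms.

The optimised structure places C4-C3 at 1.95 Å at the transition state. The forecast of 2.02 Å for C4-C3 was 0.07 Å too long, which counts as a hit. For the bond to oxygen, the same structure has C8-O9 at 2.13 Å. The forecast of 2.40 Å for C8-O9 was 0.27 Å too long. The path ends with C4-C3 at 1.56 Å at the product end of the path and C8-O9 at 1.46 Å.

How far each bond has come is a question of electron distribution as well as distance, and here bond orders are Wiberg bond orders in the IAO basis and charges are IAO charges, at B3LYP-D3(BJ)/def2-SVP. In the ring of partner A, the transition state carries a bond order of 1.40 for C2-C6 at the transition state, a bond order of 1.30 for C4-C2 and a bond order of 1.46 for C6-C8. The carbonyl of partner B stands at a bond order of 1.40 for C3-O9. Between the two molecules, partner A has given up 0.29 e of charge at the transition state, and partner B has taken up 0.29 e of charge at the transition state.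

The forming bonds come next, with a bond order of 0.52 for C4-C3 at the transition state and a bond order of 0.30 for C8-O9. C4-C3 has made 54% of its change in bond order, and C8-O9 has made 33% of its change in bond order. At the transition state, C4-C3 is further along than C8-O9. Of the stretching of the two forming bonds in the imaginary mode, C4-C3 makes up 71%. On average the two forming bonds stand at 43% of their change in bond order at the transition state, with a synchronicity of 0.76 at the transition state. For the position of the saddle point along the path, the blind forecast that the transition state would be central holds: this is a central transition state.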